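Two bonds to track in `O=C(NO)c1ccc(-c2cn([C@H]3C[C@H](CO)[N:6](CCCc4ccccc4)C3)nn2)cc1.C[CH2:9][Br:5]>>C[CH2:9][N@+:6]1(CCCc2ccccc2)C[C@@H](n2cc(-c3ccc(C(=O)NO)cc3)nn2)C[C@@H]1CO.[Br-:5]`: N6-C9 forms, C9-Br5 breaks. The step drawn here, read from left to right, is a displacement of halide from an alkyl halide by a tertiary amine. In the substrate N6 is the ring nitrogen, bearing a three-carbon chain capped by a phenyl ring, with the hydroxymethyl group on the neighbouring ring carbon. In the bromoethane C9 is the methylene carbon, holding Br5. In the product N6 has four carbon neighbours and the positive charge, and as drawn it is a stereocentre; Br5 is bromide. The triazole ring, the benzene ring and the N-hydroxy amide group stand unchanged on both sides.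

Now, what is "the barrier" of this one saddle point? In which kind of energy is it quoted? From which zero is it counted? How far apart do the resulting numbers lie? Note to self: every number below belongs to the same saddle point, and only the bookkeeping changes.

Conventions for these notes: here the level is OrbMol v2 in the gas phase, energies are told in electronic energy and a barrier is measured from the separated molecules, save where something else is named. OrbMol v2 mimics ωB97M-V/def2-TZVPD; it is a neural network potential and no DFT calculation; only one starting conformer was followed.

The plain number for this saddle point is a barrier of 26.6 kcal/mol, in electronic energy, above the separated molecules.

Now the free energy. For the same saddle point the calculation has a barrier of 41.6 kcal/mol, in free energy (low modes after Grimme, 1 atm), above the separated molecules. Going from electronic energy to free energy (low modes after Grimme, 1 atm) raises the barrier, counted from the separated molecules, by 15.0 kcal/mol.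

Standard state next. The standard state of a free energy is the agreed pressure or concentration of each species to which that number is referred. With the other standard state the saddle point has a barrier of 39.8 kcal/mol, in free energy (low modes after Grimme, 1 M), above the separated molecules. Going from electronic energy to free energy (low modes after Grimme, 1 M) raises the barrier, counted from the separated molecules, by 13.2 kcal/mol.

Now the zero of the count, the remaining question. Counted from the complex of the two partners the barrier in electronic energy is 6.1 kcal/mol higher than counted from the separated molecules. Written out, that is a barrier of 32.7 kcal/mol, in electronic energy, above the complex of the two partners. The free-energy counterpart is a barrier of 34.9 kcal/mol, in free energy (low modes after Grimme, 1 atm), above the complex of the two partners.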